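`O=c1o[cH:1][cH:2][cH:6][cH:3]1.C[Si](C)(C)O[CH:5]=[CH2:9]>>C[Si](C)(C)O[C@@H:5]1[C@@H:1]2OC(=O)[C@@H:3]([CH:6]=[CH:2]2)[CH2:9]1`

`O=c1o[cH:1][cH:2][cH:6][cH:3]1.C1CC1[CH:5]=[CH2:9]>>O=C1O[C@H:1]2[CH:2]=[CH:6][C@@H:3]1[CH2:9][C@H:5]2C1CC1`

Each of the two reactions drawn here, read from left to right, is a Diels-Alder reaction of a 2-pyrone with an alkene.

In the trimethylsiloxy member and in the cyclopropyl member alike, the diene is the same unsaturated lactone, whose ring holds a single oxygen atom, the rest of the ring being carbon. The ring oxygen links the carbonyl carbon to C1, and the chain C1, C2, C6, C3 runs round to the carbonyl carbon again. C1 and C3 are the ends of the diene. The partner in each case is an alkene with the double bond C5-C9, where C9 is a methylene end. Two bonds form, C3-C9 and C1-C5, and no bond breaks as drawn. C9-C5, C2-C1 and C3-C6 each drop to a single bond, and C6-C2 rises to a double bond. The one group that is changed sits on C5, an atom of the new bond C1-C5. The trimethylsiloxy group is an oxygen bearing a silicon with three methyl groups; the cyclopropyl group is a three-membered carbon ring. Each product is a bridged bicyclic lactone with bridgeheads C1 and C3, linked by the lactone unit, by C2 and C6, and by C5 and C9, and the varied group stays on C5.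

For either member a barrier is the height above the separated molecules; the geometries come from B3LYP-D3(BJ)/def2-SVP for both kinds of energy, the harmonic frequencies from the same level; no lower barrier is named where the two lie within 1.0 kcal/mol; the numbers compared are barriers at B3LYP-D3(BJ)/def2-SVP in the gas phase; a free energy here means 298.15 K and an ideal gas at 1 atm for every molecule; at the saddle point the two molecules move as one: of two molecules' translation and rotation only one molecule's is left, and the free energy counts that loss where the electronic energy does not.

In electronic energy one finds a barrier of 17.1 kcal/mol for the trimethylsiloxy member and of 17.6 kcal/mol for the cyclopropyl member; with 0.5 kcal/mol between the two, the barriers are too close to call.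

For the trimethylsiloxy member the barrier in free energy is 33.6 kcal/mol, for the cyclopropyl member it is 32.3 kcal/mol; between the two lies a gap of 1.3 kcal/mol, the cyclopropyl member being the lower.

With the change of the kind of energy the trimethylsiloxy member's barrier moves by +16.5 kcal/mol and the cyclopropyl member's by +14.7 kcal/mol; taken as the cyclopropyl member's barrier less the trimethylsiloxy member's, the gap is +0.5 kcal/mol in electronic energy and -1.3 kcal/mol in free energy, a move of 1.8 kcal/mol.

Over 183 counted pairs, made of 132 reactions of this class, barriers move by 15.0 kcal/mol in the median, gaps by 0.4 kcal/mol, each taken without its sign; in eight of ten pairs the gap moves by 0.7 kcal/mol at most; the order that is called in electronic energy, in 132 pairs, stands in free energy in 119, is turned round in 1 and is too close to call in 12; this pair is among those counted.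

Where a further pair of the class comes in, the gap in free energy is usually found within 0.7 kcal/mol of the gap in electronic energy; a single barrier is another matter: its median move, 15.0 kcal/mol, is at least twice the gap's, 0.4 kcal/mol; how true the harmonic treatment is lies outside these numbers.

With 1.8 kcal/mol, the move of this pair's gap lies beyond the allowance of 0.7 kcal/mol; too close to call in electronic energy, the pair's order is called in free energy: the cyclopropyl member has the lower barrier.

How often such an estimate holds was counted on some computed cases of the class; for further cases it may hold less often.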